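I start with what is drawn. One molecule is `O=[C:8]=[CH:4]Cl`. C4 carries a chlorine and a hydrogen. C8 is doubly bonded to C4 on one side and to an oxygen on the other. The other molecule is `C1CO[CH:3]=[CH:2]C1`, a six-membered ring with one oxygen in it. C3 sits next to that ring oxygen. C2 is the other end of the double bond and has a methylene neighbour.

Now the product, `O=[C:8]1[C@@H:4](Cl)[C@@H:3]2OCCC[C@H:2]12`. I trace the new connections. C4-C3 forms. C8-C2 forms. That closes a four-membered ring in the product, fused to the six-membered ring along C2 and C3. C4-C8 drops to a single bond. C2-C3 drops to a single bond. The carbonyl oxygen stays on C8, and the chlorine stays on C4. Three stereocentres are drawn, at C4, C3 and C2.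

That settles the step. Next I need the convention for energies. The saddle point and the minima on both sides were optimised at B3LYP-D3(BJ)/def2-SVP, and every other level is a single point on those geometries. For what comes next, energies are given in electronic energy at B3LYP-D3(BJ)/def2-SVP in the gas phase, unless something else is named, and a barrier is counted from the separated molecules.

How high is the barrier at the geometry's own level? The optimised structures yield a barrier of 8.1 kcal/mol in electronic energy above the separated molecules at B3LYP-D3(BJ)/def2-SVP in the gas phase.

What do the other levels give for this same saddle point? I take them by name, one at a time. I keep the dispersion term and change the basis set, and I get a barrier of 6.0 kcal/mol in electronic energy above the separated molecules at B3LYP-D3(BJ)/6-31G(d)//B3LYP-D3(BJ)/def2-SVP in the gas phase. I leave the dispersion term out, and the calculation finds a barrier of 14.7 kcal/mol in electronic energy above the separated molecules at B3LYP/def2-SVP//B3LYP-D3(BJ)/def2-SVP in the gas phase. With the other basis set beside it stands a barrier of 12.5 kcal/mol in electronic energy above the separated molecules at B3LYP/6-31G(d)//B3LYP-D3(BJ)/def2-SVP in the gas phase. Then come the two remaining levels. One of them has a barrier of 13.5 kcal/mol in electronic energy above the separated molecules at ωB97X-D/def2-TZVP//B3LYP-D3(BJ)/def2-SVP in the gas phase. The other has a barrier of 14.5 kcal/mol in electronic energy above the separated molecules at ωB97M-V/def2-TZVP//B3LYP-D3(BJ)/def2-SVP in the gas phase.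

What about the reaction energy? I note it at the geometry's own level as a reaction energy of -30.6 kcal/mol in electronic energy between the separate, relaxed molecules of the two sides at B3LYP-D3(BJ)/def2-SVP in the gas phase. For one of the single points I note a reaction energy of -31.3 kcal/mol in electronic energy between the separate, relaxed molecules of the two sides at ωB97M-V/def2-TZVP//B3LYP-D3(BJ)/def2-SVP in the gas phase.

Now the shifts against the geometry's own level, in the same order. Computed, going from B3LYP-D3(BJ)/def2-SVP to B3LYP-D3(BJ)/6-31G(d)//B3LYP-D3(BJ)/def2-SVP, in electronic energy in the gas phase, lowers the barrier, counted from the separated molecules, by 2.1 kcal/mol. What does the dispersion term do by itself? Here at B3LYP-D3(BJ)/def2-SVP, in electronic energy, the D3(BJ) dispersion term lowers the barrier, counted from the separated molecules, by 6.5 kcal/mol. Next, going from B3LYP-D3(BJ)/def2-SVP to B3LYP/6-31G(d)//B3LYP-D3(BJ)/def2-SVP, in electronic energy in the gas phase, raises the barrier, counted from the separated molecules, by 4.4 kcal/mol. Then, going from B3LYP-D3(BJ)/def2-SVP to ωB97X-D/def2-TZVP//B3LYP-D3(BJ)/def2-SVP, in electronic energy in the gas phase, raises the barrier, counted from the separated molecules, by 5.4 kcal/mol. And for the remaining level, going from B3LYP-D3(BJ)/def2-SVP to ωB97M-V/def2-TZVP//B3LYP-D3(BJ)/def2-SVP, in electronic energy in the gas phase, raises the barrier, counted from the separated molecules, by 6.4 kcal/mol.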